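`FC(F)(F)[C@H:7]([CH2:6][CH:2]=[CH2:3])[CH:8]=[CH2:5]`

A: Begin with the bonds. C3-C5 forms between the two terminal alkene carbons, and C6-C7 breaks. That is the single bond joining the allyl methylene C6 to C7, the carbon that bears the trifluoromethyl group.

B: And the two double bonds?

A: C3-C2 drops to a single bond, and C2-C6 rises to a double bond. On the other arm C8-C5 drops to a single bond, and C7-C8 rises to a double bond. The reactant is `FC(F)(F)[C@H:7]([CH2:6][CH:2]=[CH2:3])[CH:8]=[CH2:5]` and the product is `FC(F)(F)/[CH:7]=[CH:8]\[CH2:5][CH2:3][CH:2]=[CH2:6]`.

B: So C2, C3, C5, C8, C7 and C6 close a loop. What shape does it take at the saddle point?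

A: The reacting atoms form a ring of six atoms, and the calculation finds it as a chair.

B: The trifluoromethyl group stays on C7 throughout, and C7 ends as an alkene carbon. Now the height. How high is the barrier, and counted from where?

A: A convention has to come ahead of any height: the level is ωB97M-V/def2-TZVP//B3LYP-D3(BJ)/def2-SVP in the gas phase and the energies are given in electronic energy, unless something else is named; a barrier is counted from the reactant at its lowest located minimum.

B: Good. Then the height on that footing?

A: The calculation gives a barrier of 39.5 kcal/mol in electronic energy above the reactant at its lowest located minimum at ωB97M-V/def2-TZVP//B3LYP-D3(BJ)/def2-SVP in the gas phase.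

B: The reactant is a flexible chain. Is its lowest minimum the same point as the one the path runs back to from the saddle?

A: The path's own end is a second starting point, and from it the calculation gives a barrier of 36.2 kcal/mol in electronic energy above the minimum at the reactant end of the path at ωB97M-V/def2-TZVP//B3LYP-D3(BJ)/def2-SVP in the gas phase.

B: Same saddle, two zeros, two heights. Next question: what do other levels give on this one geometry?

A: Side by side, the same saddle point gives a barrier in electronic energy above the reactant at its lowest located minimum in the gas phase of 32.4 kcal/mol at B3LYP-D3(BJ)/def2-SVP, 33.9 kcal/mol at PBE0-D3(BJ)/def2-SVP, 38.5 kcal/mol at ωB97M-V/def2-SVP, 38.8 kcal/mol at ωB97X-D/def2-SVP and 39.5 kcal/mol at ωB97M-V/def2-TZVP.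

B: And each against the level that supplied the geometry?

A: Taking them in turn, going from B3LYP-D3(BJ)/def2-SVP to PBE0-D3(BJ)/def2-SVP//B3LYP-D3(BJ)/def2-SVP, in electronic energy in the gas phase, raises the barrier by 1.5 kcal/mol.

B: The next one?

A: There, going from B3LYP-D3(BJ)/def2-SVP to ωB97M-V/def2-SVP//B3LYP-D3(BJ)/def2-SVP, in electronic energy in the gas phase, raises the barrier by 6.1 kcal/mol.

B: And the remaining one in that basis?

A: For that one, going from B3LYP-D3(BJ)/def2-SVP to ωB97X-D/def2-SVP//B3LYP-D3(BJ)/def2-SVP, in electronic energy in the gas phase, raises the barrier by 6.4 kcal/mol.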